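`C[C:2](CO)=[CH2:8].Fc1cc(F)cc([C:3](=[O:10])[O:5][OH:6])c1>>C[C@:2]1(CO)[CH2:8][O:6]1.Fc1cc(F)cc([C:3]([OH:10])=[O:5])c1`

`C[C:2](CO)=[CH2:8].Fc1c(F)c(F)c([C:3](=[O:10])[O:5][OH:6])c(F)c1F>>C[C@:2]1(CO)[CH2:8][O:6]1.Fc1c(F)c(F)c([C:3]([OH:10])=[O:5])c(F)c1F`

As drawn, from left to right, either reaction is an epoxidation of an alkene by a peracid (the Prilezhaev reaction).

The single change between the two structures is the aryl group on C3: a ring with fluorine on its two meta carbons and hydrogen on its two ortho carbons and its para carbon in the 3,5-difluorophenyl member, and a ring with fluorine on all five of those carbons in the pentafluorophenyl member. The remainder of the drawing is common to both. The alkene partner is an allylic alcohol: C2 carries a methyl group and a hydroxymethyl group and is doubly bonded to the methylene carbon C8. The other partner is an aromatic peracid, in which C3 is doubly bonded to O10 and singly bonded to O5, and O5 is joined to O6, which holds H6. Three bonds form in each member: C8-O6 and C2-O6 close a ring on the alkene carbons, and H6-O10 is the new bond to hydrogen. Two bonds break: O6-O5 and O6-H6. C8-C2 drops to a single bond, O5-C3 rises to a double bond, and C3-O10 drops to a single bond. The changed group is bonded directly to C3, which keeps its three neighbours; it stands next to the reacting carbon and not on an atom that gains or loses a bond partner. O5 and O10, the neighbours of C3, each do. The products are an epoxide, whose ring carbon bears the methyl and hydroxymethyl groups, and the carboxylic acid carrying the aryl group of the member in question.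

Both kinds of energy rest on the geometries computed at B3LYP-D3(BJ)/def2-SVP, and the harmonic frequencies are computed there too; the level and the medium stay the same throughout: B3LYP-D3(BJ)/def2-SVP, in the gas phase; a gap is called only where it is larger than 1.0 kcal/mol; the two barriers have the same kind of zero: the separated molecules; a zero-point-corrected energy holds the electronic energy and the zero-point energy of the harmonic vibrations.

In electronic energy one finds a barrier of 5.0 kcal/mol for the 3,5-difluorophenyl member and of 3.8 kcal/mol for the pentafluorophenyl member: the two lie 1.2 kcal/mol apart, and the pentafluorophenyl member has the lower barrier.

The barriers in the zero-point-corrected energy are 5.1 kcal/mol for the 3,5-difluorophenyl member and 3.9 kcal/mol for the pentafluorophenyl member; between the two lies a gap of 1.2 kcal/mol, the pentafluorophenyl member being the lower.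

Going from electronic energy to the zero-point-corrected energy, the barrier of the 3,5-difluorophenyl member moves by +0.1 kcal/mol, that of the pentafluorophenyl member by +0.1 kcal/mol; the gap, the pentafluorophenyl member's barrier less the 3,5-difluorophenyl member's, stays at -1.2 kcal/mol: unchanged to the tenth.

With 551 pairs of 404 reactions of this class counted, by size, the median move is 0.2 kcal/mol for a barrier and 0.1 kcal/mol for a gap, and eight gaps of ten move by 0.3 kcal/mol or less; 390 of the pairs have a gap that is called in electronic energy: in the zero-point-corrected energy the order is kept in 380 of these, turned round in none and too close to call in 10; this pair is one of those counted.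

When a further pair of the class is taken up, the gap in the zero-point-corrected energy is estimated as the gap in electronic energy, plus or minus 0.3 kcal/mol in eight cases of ten; a single barrier is another matter: its median move, 0.2 kcal/mol, is at least twice the gap's, 0.1 kcal/mol; the 0.3 kcal/mol comes from the spread of the gaps' moves and says nothing of the error of the harmonic treatment.

This pair's gap moves by 0.0 kcal/mol, within the allowance of 0.3 kcal/mol; and the order stands: the lower barrier is the pentafluorophenyl member's in electronic energy and in the zero-point-corrected energy.

How often such an estimate holds was counted on some computed cases of the class; for further cases it may hold less often.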